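`C[C@@:4]1(c2ccccc2F)[CH:6]=[CH:2][O:9]1`

A methyl group and an ortho-fluorophenyl ring sit on C4, the carbon that carries the ring oxygen in this step: `C[C@@:4]1(c2ccccc2F)[CH:6]=[CH:2][O:9]1>>C/[C:4](c1ccccc1F)=[CH:6]/[CH:2]=[O:9]`. As drawn, from left to right, this step is a four-electron ring opening of a 2H-oxete. On the left, `C[C@@:4]1(c2ccccc2F)[CH:6]=[CH:2][O:9]1` is a four-membered ring of three carbons and one oxygen. O9 links C4 to C2, and C2 and C6 share the ring's double bond, each with one hydrogen on it. C4 is the one saturated carbon of the ring, and the drawing gives it a defined configuration. The fluorine stands on the aromatic carbon next to the one bonded to C4. On the right stands `C/[C:4](=[CH:6]/[CH:2]=[O:9])c1ccccc1F`, an open-chain unsaturated aldehyde: C2 is the aldehyde carbon, O9 is its carbonyl oxygen, and the chain runs on through C6 to C4. O9-C4 breaks. No two atoms that are unbonded in the reactant become bonded in the product. O9-C2 rises to a double bond. C6-C4 rises to a double bond. C2-C6 drops to a single bond. C4 is an alkene carbon in the product, and across C6-C4 the drawing sets the methyl group opposite C2, with the fluorophenyl ring on the side of C2. A reaction energy is the difference between the reactant and the product, each at its lowest located minimum; all energies are electronic energies in the gas phase; one set of geometries, optimised at B3LYP-D3(BJ)/def2-SVP, serves both levels. This step's reaction energy reads -27.6 kcal/mol at B3LYP-D3(BJ)/def2-SVP and -23.5 kcal/mol at ωB97M-V/def2-TZVP; that is a shift of +4.1 kcal/mol. Over 319 counted steps of this class, the same change of level shifts the reaction energy by +4.3 kcal/mol in the median, by +2.6 kcal/mol to +5.8 kcal/mol in eight of ten; this step, one of those counted, lies inside that span. As to a further step of the class, add 4.3 kcal/mol to its reaction energy at B3LYP-D3(BJ)/def2-SVP to estimate the one at ωB97M-V/def2-TZVP; the margin is 1.7 kcal/mol, that span's farthest reach from its median; the margin tells how well the one level can stand in for the other in this class, not how accurate either is. This step by the rule: -27.6 kcal/mol plus 4.3 kcal/mol comes to -23.3 kcal/mol, where ωB97M-V/def2-TZVP gives -23.5 kcal/mol; 0.2 kcal/mol apart, inside the margin.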